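At the reactant end of the path, before any bond has started to change, the whole step stands drawn as `N#C[CH2:6][C:7](=O)[CH:3]=[N+:8]=[N-:1]>>N#C[CH2:6][CH:3]=[C:7]=O.[N:8]#[N:1]`.

The step drawn here, read from left to right, is a Wolff rearrangement.

What is the starting molecule? It is `N#C[CH2:6][C:7](=O)[CH:3]=[N+:8]=[N-:1]`, an open chain that holds a ketone carbonyl group and a diazo group. Reading along the chain, a cyano group is attached to the methylene carbon C6, C6 is joined to the carbonyl carbon C7, and C7 is joined to C3. C3 carries one hydrogen and the diazo nitrogens N8 and N1. As drawn, C3 is double-bonded to N8, and N8 is double-bonded to the terminal N1. N8 bears a formal positive charge and N1 a formal negative one.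

What stands at the other end of the path? Two molecules stand there, `N#C[CH2:6][CH:3]=[C:7]=O` and `[N:8]#[N:1]`. The carbon-containing product is a ketene, in which C3 is double-bonded to C7 and C7 is double-bonded to its oxygen. The other product is dinitrogen, made up of N8 and N1.

Which bonds form and which break? One bond forms, C6-C3. Two bonds break, C6-C7 and C3-N8. C6 therefore leaves the carbonyl carbon and ends up on the neighbouring carbon, taking its two hydrogens and its cyano group with it. The diazo nitrogens leave the carbon chain as one molecule.

Which bonds stay in place but change their drawn order? C7-C3 is drawn single in the reactant and rises to a double bond. N8-N1 is drawn double in the reactant and rises to a triple bond. The carbon-oxygen bond at C7 is drawn double at both ends of the path.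

What does each reacting atom bear? C3 carries its hydrogen at both ends of the path. Its partners change from C7 and N8 to C7 and C6. C7 carries its oxygen at both ends, and its partners change from C6 and C3 to C3 alone, besides that oxygen. C6 carries the cyano group and two hydrogens at both ends. The five bonds that change run through C6, C7, C3, N8 and N1.

A bond's progress is the share made of its change in Wiberg bond order from end to end of the path; the energies, electronic, in the gas phase, at B3LYP-D3(BJ)/def2-SVP, count from the minimum at the reactant end of the path. The step has a barrier of 47.6 kcal/mol and a reaction energy of -22.4 kcal/mol. At the saddle point C6-C3 measures 2.21 Å (bond order 0.20), C6-C7 measures 1.65 Å (bond order 0.72) and C3-N8 measures 2.20 Å (bond order 0.21).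

There the three forming and breaking bonds have come 42% of their way on the mean; in its class, 90 steps computed alike, the median is 40% and eight of ten lie between 39% and 41%: this step lies at the upper edge of that span. Up to a reaction energy of -23.2 kcal/mol, their median, these steps make up the more downhill half, with saddle points at a median of 40%; the other half at 40%: in this class the two halves do not part clearly; this step is of the less downhill half. Taken class by class, 87 classes computed alike: the classes' saddle points lie at a median of 27% in the third with the most downhill median reaction energies (-107.9 kcal/mol to -31.5 kcal/mol), 39% in the middle third, 51% in the third at the uphill end (-9.5 kcal/mol to +39.7 kcal/mol); this step's class, at -23.2 kcal/mol, belongs to the middle third; for related steps textbooks know this direction, the more downhill the earlier the saddle point, as the Hammond postulate. With the geometries unchanged, a better level, ωB97M-V/def2-TZVP, gives this step a barrier of 37.7 kcal/mol. For steps of this kind ωB97M-V/def2-TZVP puts the reaction energy about 10 kcal/mol lower than B3LYP-D3(BJ)/def2-SVP does, which would make it about -32 kcal/mol for this step. At ωB97M-V/def2-TZVP the median reaction energy for this step's class would be about -33 kcal/mol in place of -23.2 kcal/mol.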